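`C[C:5]#[N+:1][CH-:2][C:3](Cc1ccccc1)=[CH2:4]`

The bonds to be made and broken at N1, C2, C3, C4 and C5 are read off the reaction as drawn: `C[C:5]#[N+:1][CH-:2][C:3](Cc1ccccc1)=[CH2:4]>>C[C:5]1=[N:1][CH:2]=[C:3](Cc2ccccc2)[CH2:4]1`. As drawn, from left to right, this step is a 1,5-electrocyclisation of a C-vinyl nitrile ylide. The reactant `[CH2:4]=[C:3]([CH-:2][N+:1]#[C:5]C)Cc1ccccc1` is an open chain of five labelled atoms, with a formal positive charge on N1 and a formal negative charge on C2. At one end of the chain, C5 bears a methyl group and is triply bonded to N1. N1 is singly bonded to C2, which carries one hydrogen and is singly bonded to C3. C3 bears a benzyl group and is doubly bonded to C4, a terminal methylene carbon with two hydrogens. The phenyl ring of the benzyl group is joined to C3 through its methylene link, and none of the bonds of that group changes as drawn. The same is true of the methyl group on C5. One new bond has to be made: C5-C4, between the two ends of the chain. No bond has to break outright, and no atom leaves. C5-N1 drops to a double bond. C3-C4 drops to a single bond. C2-C3 rises to a double bond. C2-N1 is drawn as a single bond on both sides. The product `C[C:5]1=[N:1][CH:2]=[C:3](Cc2ccccc2)[CH2:4]1` is a neutral five-membered ring containing one nitrogen, closed by the new bond C5-C4. In it, C4 is a ring methylene, while C5 still bears its methyl group, C3 its benzyl group and C2 its one hydrogen. On geometries from B3LYP-D3(BJ)/def2-SVP throughout: electronic energies in the gas phase, with barriers from the reactant at its lowest located minimum. From M06-2X/def2-TZVP to ωB97M-V/def2-TZVP this step's barrier goes from 13.9 kcal/mol to 10.9 kcal/mol: by -3.0 kcal/mol. The class's own record, 65 steps computed alike: a median move of -2.8 kcal/mol, eight of ten from -3.2 kcal/mol to -2.6 kcal/mol: this step lies inside that span. Add the class's median to a barrier at M06-2X/def2-TZVP: in eight of ten or more of these steps the sum lay within 0.4 kcal/mol of the barrier at ωB97M-V/def2-TZVP; on a next step of the class allow for as much. For this step too the sum came within the allowance: 11.1 kcal/mol, 0.2 kcal/mol from its barrier at ωB97M-V/def2-TZVP; without the median added the miss is 3.0 kcal/mol; this step is one of the 65 steps counted.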